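Start with the groups on the reacting atoms of `O=[C:1]1[CH2:9][C@:7](C2CC2)(C(F)(F)F)[O:4]1`: C7 carries a trifluoromethyl group and a cyclopropyl group, C9 is the methylene carbon next to it, and C1 is a carbonyl carbon. Here is the whole step, from left to right: `O=[C:1]1[CH2:9][C@:7](C2CC2)(C(F)(F)F)[O:4]1>>O=[C:1]=[O:4].FC(F)(F)[C:7](C1CC1)=[CH2:9]`. As drawn, from left to right, this step is a loss of carbon dioxide from a beta-lactone ([2+2] cycloreversion to an alkene).

What do you have on the left? You have one molecule with a four-membered ring, and that ring runs C1, C9, C7, O4 and back to C1. C7 is a stereocentre there, drawn with one defined configuration. What do you have on the right? You have two molecules. One is carbon dioxide, `O=[C:1]=[O:4]`, built from C1, O4 and the carbonyl oxygen. The other is an alkene, `FC(F)(F)[C:7](C1CC1)=[CH2:9]`, with C9 as its methylene end and C7 as the carbon at the other end of the double bond.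

Which bonds are gone? C9-C1 breaks, and C7-O4 breaks. With those two ring bonds cut, you can see how the ring comes apart into two pieces, one holding C1 and O4, the other holding C7 and C9. What is new on the product side? C9-C7 rises to a double bond, and O4-C1 rises to a double bond. And the stereocentre? You will find none at C7 on the right, where it is an alkene carbon.

The class is one in which one molecule becomes two; both reaction energies are taken between the separate, relaxed molecules of the two sides, the reactant side's energy being taken off the product side's; everything here is at B3LYP-D3(BJ)/def2-SVP in the gas phase, the geometries and harmonic frequencies too; free energies are for ideal gases at 298.15 K, each species at 1 atm. In electronic energy the reaction energy is -7.6 kcal/mol, in free energy -21.5 kcal/mol: this step's correction comes to -13.9 kcal/mol. The entropy term alone comes to -12.3 kcal/mol: two molecules move and turn freely where one did, and what was vibration is now free motion; zero-point energy and thermal enthalpy make up the other -1.6 kcal/mol of the correction. Over 8,144 computed steps of every class in which one molecule becomes two (up to 24 non-hydrogen atoms), the corrections have their median at -15.1 kcal/mol; -17.1 kcal/mol to -13.3 kcal/mol holds four in five; for a step whose class is not counted, that gives: electronic reaction energy less 15.1 kcal/mol, margin 2.0 kcal/mol. The margin is too narrow for some kinds of splitting, though, which take off about 18 kcal/mol. Within the class, over 172 counted steps, the correction has its median at -13.4 kcal/mol; -14.3 kcal/mol to -13.1 kcal/mol holds four of five; this step lies inside that range. Knowing the class sharpens the estimate: take 13.4 kcal/mol off the electronic reaction energy of a further step to reach the one in free energy, margin 0.9 kcal/mol, as far as that range reaches from the median; the two margins come from how far the corrections scatter; the error of the level itself is in neither. For this step the coarser estimate is -22.7 kcal/mol, the computed value -21.5 kcal/mol: 1.2 kcal/mol away, inside the coarser rule's margin of 2.0 kcal/mol. The class's rule on this step: -7.6 kcal/mol less 13.4 kcal/mol gives -21.0 kcal/mol, 0.5 kcal/mol from the computed -21.5 kcal/mol, inside the class's margin of 0.9 kcal/mol; on this step the class's rule is the closer of the two.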